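`O=Cc1cc[c:1]([O:9]/[CH:8]=[N:7]/c2ccccc2)cc1`

C1 is a carbon of a benzene ring that carries a formyl group at the opposite ring position. On C1 stands O9, and O9 is joined to C8, which bears one hydrogen and a double bond to N7. N7 carries a phenyl group. The step as drawn is `O=Cc1cc[c:1]([O:9]/[CH:8]=[N:7]/c2ccccc2)cc1>>O=Cc1cc[c:1]([N:7](c2ccccc2)[CH:8]=[O:9])cc1`.

As drawn, from left to right, this step is a Chapman rearrangement.

What has to change between the two sides? N7 ends up on C1, so C1-N7 forms and C1-O9 breaks in the same step. C8 remains joined to both heteroatoms: O9-C8 rises to a double bond and C8-N7 drops to a single bond. The phenyl group stays on N7, and the hydrogen stays on C8.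

The saddle point and the minima on both sides were optimised at B3LYP-D3(BJ)/def2-SVP, and every other level here is a single point on those geometries. How high is the barrier, what is the reaction energy, and how far do these numbers differ from level to level? The level is B3LYP-D3(BJ)/def2-SVP in the gas phase and the energies are given in electronic energy, unless something else is named; a barrier is counted from the reactant at its lowest located minimum. The climb to the saddle point comes out as a barrier of 41.6 kcal/mol in electronic energy above the reactant at its lowest located minimum at B3LYP-D3(BJ)/def2-SVP in the gas phase. The step as a whole comes with a reaction energy of -17.9 kcal/mol in electronic energy between the separate, relaxed molecules of the two sides at B3LYP-D3(BJ)/def2-SVP in the gas phase.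

What does a change of basis set alone give? The next level keeps the functional of the geometry and takes another basis set. The climb now comes out as a barrier of 40.4 kcal/mol in electronic energy above the reactant at its lowest located minimum at B3LYP-D3(BJ)/def2-TZVP//B3LYP-D3(BJ)/def2-SVP in the gas phase. The step as a whole carries a reaction energy of -17.5 kcal/mol in electronic energy between the separate, relaxed molecules of the two sides at B3LYP-D3(BJ)/def2-TZVP//B3LYP-D3(BJ)/def2-SVP in the gas phase. Going from B3LYP-D3(BJ)/def2-SVP to B3LYP-D3(BJ)/def2-TZVP//B3LYP-D3(BJ)/def2-SVP, in electronic energy in the gas phase, lowers the barrier, counted from the reactant at its lowest located minimum, by 1.2 kcal/mol.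

And a change of functional with the basis set of the geometry? The calculation puts the climb at a barrier of 40.1 kcal/mol in electronic energy above the reactant at its lowest located minimum at PBE0-D3(BJ)/def2-SVP//B3LYP-D3(BJ)/def2-SVP in the gas phase. For the whole step there is a reaction energy of -18.8 kcal/mol in electronic energy between the separate, relaxed molecules of the two sides at PBE0-D3(BJ)/def2-SVP//B3LYP-D3(BJ)/def2-SVP in the gas phase. Going from B3LYP-D3(BJ)/def2-SVP to PBE0-D3(BJ)/def2-SVP//B3LYP-D3(BJ)/def2-SVP, in electronic energy in the gas phase, lowers the barrier, counted from the reactant at its lowest located minimum, by 1.5 kcal/mol.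

One level remains, and it differs from that of the geometry in functional and in basis set alike. What does it give? Its climb comes to a barrier of 43.5 kcal/mol in electronic energy above the reactant at its lowest located minimum at M06-2X/6-311+G(d,p)//B3LYP-D3(BJ)/def2-SVP in the gas phase. The step as a whole has a reaction energy of -17.4 kcal/mol in electronic energy between the separate, relaxed molecules of the two sides at M06-2X/6-311+G(d,p)//B3LYP-D3(BJ)/def2-SVP in the gas phase. Going from B3LYP-D3(BJ)/def2-SVP to M06-2X/6-311+G(d,p)//B3LYP-D3(BJ)/def2-SVP, in electronic energy in the gas phase, raises the barrier, counted from the reactant at its lowest located minimum, by 1.9 kcal/mol.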